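`Clc1cccc(-c2ccc[c:8]([N:6]=[N+:1]=[N-:7])[n:4]2)c1`

I start with the groups. C8 carries the azide group, through N6, with N1 in the middle and N7 at the end of the chain. N4 is the ring nitrogen bonded to C8. The other carbon beside N4 bears a phenyl ring with a chlorine on it. The reaction as drawn is `Clc1cccc(-c2ccc[c:8]([N:6]=[N+:1]=[N-:7])[n:4]2)c1>>Clc1cccc(-c2ccc[c:8]3[n:6][n:1][n:7][n:4]23)c1`.

As drawn, from left to right, this step is an azide-tetrazole ring closure.

The end of the azide chain has to reach the ring nitrogen, and N4-N7 is the new bond. The drawn product has a five-membered ring of four nitrogens and one carbon. I take the saddle point and the minima on both sides as optimised at B3LYP-D3(BJ)/def2-SVP. Every other level is a single point on those geometries.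

How high is this saddle point at each level? How far does the number differ from one level to another? Does the reaction energy keep its sign?

I need a convention now: Energies are given in electronic energy at B3LYP-D3(BJ)/def2-SVP in the gas phase, unless something else is named, and a barrier is counted from the reactant at its lowest located minimum.

I begin where the geometries were found, with a barrier of 20.9 kcal/mol in electronic energy above the reactant at its lowest located minimum at B3LYP-D3(BJ)/def2-SVP in the gas phase. A change of basis set comes next, and I note a barrier of 20.2 kcal/mol in electronic energy above the reactant at its lowest located minimum at B3LYP-D3(BJ)/def2-TZVP//B3LYP-D3(BJ)/def2-SVP in the gas phase. Now another functional enters, with a barrier of 22.0 kcal/mol in electronic energy above the reactant at its lowest located minimum at M06-2X/6-311+G(d,p)//B3LYP-D3(BJ)/def2-SVP in the gas phase. Its partner entry is a barrier of 23.3 kcal/mol in electronic energy above the reactant at its lowest located minimum at M06-2X/def2-TZVP//B3LYP-D3(BJ)/def2-SVP in the gas phase. The third family opens with a barrier of 20.7 kcal/mol in electronic energy above the reactant at its lowest located minimum at ωB97X-D/6-311+G(d,p)//B3LYP-D3(BJ)/def2-SVP in the gas phase. The last barrier I write down is a barrier of 19.9 kcal/mol in electronic energy above the reactant at its lowest located minimum at ωB97M-V/def2-TZVP//B3LYP-D3(BJ)/def2-SVP in the gas phase.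

Now the two ends of the step. I start again at home, with a reaction energy of 3.5 kcal/mol in electronic energy between the separate, relaxed molecules of the two sides at B3LYP-D3(BJ)/def2-SVP in the gas phase. The second entry is a reaction energy of 3.0 kcal/mol in electronic energy between the separate, relaxed molecules of the two sides at B3LYP-D3(BJ)/def2-TZVP//B3LYP-D3(BJ)/def2-SVP in the gas phase. Then I have a reaction energy of -1.0 kcal/mol in electronic energy between the separate, relaxed molecules of the two sides at M06-2X/6-311+G(d,p)//B3LYP-D3(BJ)/def2-SVP in the gas phase. Beside it stands a reaction energy of -0.3 kcal/mol in electronic energy between the separate, relaxed molecules of the two sides at M06-2X/def2-TZVP//B3LYP-D3(BJ)/def2-SVP in the gas phase. I go on to a reaction energy of -1.7 kcal/mol in electronic energy between the separate, relaxed molecules of the two sides at ωB97X-D/6-311+G(d,p)//B3LYP-D3(BJ)/def2-SVP in the gas phase. I close this list with a reaction energy of -2.5 kcal/mol in electronic energy between the separate, relaxed molecules of the two sides at ωB97M-V/def2-TZVP//B3LYP-D3(BJ)/def2-SVP in the gas phase.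

Now I set the barriers against the geometry's own level, one at a time, in the same order.

In electronic energy in the gas phase, the change from B3LYP-D3(BJ)/def2-SVP to B3LYP-D3(BJ)/def2-TZVP//B3LYP-D3(BJ)/def2-SVP moves the barrier, counted from the reactant at its lowest located minimum, by 0.7 kcal/mol, which counts as about the same.

I move to the next entry.

In electronic energy in the gas phase, the change from B3LYP-D3(BJ)/def2-SVP to M06-2X/6-311+G(d,p)//B3LYP-D3(BJ)/def2-SVP raises the barrier, counted from the reactant at its lowest located minimum, by 1.1 kcal/mol.

Its partner is next.

In electronic energy in the gas phase, the change from B3LYP-D3(BJ)/def2-SVP to M06-2X/def2-TZVP//B3LYP-D3(BJ)/def2-SVP raises the barrier, counted from the reactant at its lowest located minimum, by 2.4 kcal/mol.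

One more to write down.

In electronic energy in the gas phase, the change from B3LYP-D3(BJ)/def2-SVP to ωB97X-D/6-311+G(d,p)//B3LYP-D3(BJ)/def2-SVP moves the barrier, counted from the reactant at its lowest located minimum, by 0.2 kcal/mol, which counts as about the same.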